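Which groups stand at the reacting atoms? The step as drawn is `CN(C)[C:3]([O:2][CH2:6][C:7](F)=[CH2:8])=[S:5]>>CN(C)[C:3](=[O:2])[S:5][CH2:8][C:7](F)=[CH2:6]`. A dimethylamino group stands on C3, and a fluorine atom stands on C7, the middle carbon of a three-carbon chain made up of C6, C7 and C8.

The step drawn here, read from left to right, is a [3,3] rearrangement of an O-allylic thiono compound to the S-allylic thiolo compound, drawn as one step.

What is each molecule? The reactant is a single molecule in which O2 bridges C3 and the chain, attached there at the methylene carbon C6. S5 is the terminal atom of its carbon-sulfur double bond, and C8 is the methylene end of the chain's double bond. The product is also a single molecule, an isomer of the reactant. In it, S5 bridges C3 and the chain, attached there at C8, and O2 is the terminal atom of a carbon-oxygen double bond. The methylene end of the chain's double bond is now C6.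

Which bonds between the labelled atoms are new on the product side, and which are gone? S5-C8 is the new bond. O2-C6 breaks.

What becomes of the double bonds as drawn? C3-O2 rises to a double bond, and S5-C3 drops to a single bond. In the chain, C6-C7 rises to a double bond, and C7-C8 drops to a single bond.

A reaction energy here is the product side's energy less the reactant side's, taken between the reactant and the product, each at its lowest located minimum; the class is one in which one molecule becomes another; a single level serves throughout, B3LYP-D3(BJ)/def2-SVP in the gas phase, for geometries and harmonic frequencies too; 298.15 K, every species an ideal gas at 1 atm. This step has an electronic reaction energy of -12.5 kcal/mol; in free energy it stands at -12.4 kcal/mol: a correction of +0.1 kcal/mol. +0.8 kcal/mol is the entropy term by itself: with the count of molecules unchanged, translation carries over and rotation nearly so; the rest of the correction, -0.7 kcal/mol, is zero-point energy and thermal enthalpy. Taking every class together, over 14,077 computed steps in which one molecule becomes another, none larger than 26 non-hydrogen atoms, the median of the corrections is 0.0 kcal/mol and four in five fall between -1.7 kcal/mol and +2.8 kcal/mol; for any such step of a class not counted here the electronic reaction energy stands as the estimate; margin 2.8 kcal/mol. Set apart as this class, 344 counted steps show a median correction of -1.0 kcal/mol, with -1.8 kcal/mol to -0.2 kcal/mol for four in five; this step lies over that range. The reaction energy in free energy of a further step of this class is estimated by its electronic reaction energy less 1.0 kcal/mol, the margin being 0.8 kcal/mol, as far as that range reaches from the median; neither margin says how accurate a reaction energy is at this level: each measures the spread of the correction. Worked on this step, the rule by the count of molecules keeps -12.5 kcal/mol; computed: -12.4 kcal/mol; 0.1 kcal/mol apart, inside the count's margin of 2.8 kcal/mol. The class's rule on this step: -12.5 kcal/mol less 1.0 kcal/mol gives -13.5 kcal/mol, 1.1 kcal/mol from the computed -12.4 kcal/mol, outside the class's margin of 0.8 kcal/mol; of the two the rule by the count of molecules lands nearer.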